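`[CH:1]#[N+:6][CH2-:2].C/[N:5]=[CH:7]/CC(F)F`

Your task is to find the bonds to be made and broken, and you can start by looking for C1-C7 and C2-N5 in this drawing: `[CH:1]#[N+:6][CH2-:2].C/[N:5]=[CH:7]/CC(F)F>>C[N:5]1[CH2:2][N:6]=[CH:1][C@H:7]1CC(F)F`. As drawn, from left to right, this step is a 1,3-dipolar cycloaddition of a nitrile ylide to an imine. What does the ylide bring? It is a chain of three atoms: C1 carries one hydrogen and a triple bond to N6, N6 carries the formal positive charge, and C2 is a methylene end with the formal negative charge. And the imine? N5 carries a methyl group and a double bond to C7, while C7 carries one hydrogen and a difluoroethyl chain, whose terminal carbon holds both fluorines. Now you make the bonds. C1-C7 forms between the hydrogen-bearing end of the ylide and the chain-bearing carbon of the imine. C2-N5 forms between the methylene end and the methylated nitrogen. C7-N5 drops to a single bond. What do you get? You get a neutral five-membered ring running N5, C2, N6, C1, C7, with a double bond between N6 and C1. C7 is a stereocentre in the product, drawn as one configuration. A barrier is counted from the separated molecules; all barriers rest on electronic energies from B3LYP-D3(BJ)/def2-SVP; nothing was optimised in a solvent model: the gas-phase geometries are kept, and the energy in such a model is computed on them as they are. For this step the calculation gives a barrier of 3.7 kcal/mol in the gas phase and of 5.1 kcal/mol in a conductor-like polarizable continuum model of toluene, a shift of +1.4 kcal/mol with the change of medium. With 31 steps of this class counted, the shifts centre on a median of +0.9 kcal/mol, with eight of ten inside +0.4 kcal/mol to +1.6 kcal/mol; this step is one of the counted; it lies within that span. As for a further step of this class, its barrier in the gas phase plus 0.9 kcal/mol stands for the one in the conductor-like model of toluene; the margin that goes with the estimate is 0.7 kcal/mol, the farthest that the span runs from its median; no error of a continuum model is in that margin, only the spread of the shift; with 0.7 kcal/mol of margin on 0.9 kcal/mol, eight cases of ten share the sign of the shift, while its size runs from +0.4 kcal/mol to +1.6 kcal/mol: which way is settled, how far is not. Carried out on this step, the rule gives 3.7 kcal/mol plus 0.9 kcal/mol, that is 4.6 kcal/mol, while the conductor-like model of toluene gives 5.1 kcal/mol, a distance of 0.5 kcal/mol, inside the margin; without the 0.9 kcal/mol of the rule the gap is 1.4 kcal/mol.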